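`Fc1ccc([C:8]#[N+:6][CH2-:7])cc1.c1ccc([C:9]#[CH:5])nc1>>Fc1ccc([C:8]2=[N:6][CH2:7][C:9](c3ccccn3)=[CH:5]2)cc1`

`Fc1ccc([C:8]#[N+:6][CH2-:7])cc1.Fc1ccc([C:9]#[CH:5])cc1>>Fc1ccc([C:8]2=[N:6][CH2:7][C:9](c3ccc(F)cc3)=[CH:5]2)cc1`

One class holds both reactions shown: taken from left to right as drawn, either one is a 1,3-dipolar cycloaddition of a nitrile ylide to an alkyne.

Both reactions start from the same nitrile ylide on the left-hand side: a 4-fluorophenyl group on C8, C8 triply bonded to N6, and N6 joined to the methylene end C7, with a formal plus on N6 and a formal minus on C7. Beside it, the 2-pyridyl member and the 4-fluorophenyl member each have a terminal alkyne, with its triple bond between C9 and C5 and a hydrogen on C5. The right-hand side of each reaction is one molecule, a five-membered ring of C8, N6, C7, C9 and C5. Two new bonds close that ring: C8-C5 and C7-C9. No link between two atoms is gone. The alkyne's triple bond between C5 and C9 is a double bond in the ring, the ylide's carbon-nitrogen triple bond is a double bond as well, and the formal charges are gone.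

The one group that is changed sits on C9. In the 2-pyridyl member it is a 2-pyridyl ring, joined to C9 through the ring carbon next to the ring nitrogen. In the 4-fluorophenyl member it is a 4-fluorophenyl ring, with the fluorine opposite the point of attachment. On both sides of each reaction the group stands directly on an atom whose bonds change: on the alkyne carbon at the left, and on the ring carbon bonded to C7 and C5 at the right.

One definition serves both members: right-hand side less left-hand side, taken between the separate, relaxed molecules of the two sides; the same structures, those optimised in the gas phase, are used in both media; what is compared throughout is the electronic reaction energy at B3LYP-D3(BJ)/def2-SVP; lower means further towards the negative; at 1.0 kcal/mol or less apart, two reaction energies are too close to call. In the gas phase the 2-pyridyl member shows a reaction energy of -98.1 kcal/mol, the 4-fluorophenyl member one of -94.3 kcal/mol: the 2-pyridyl member is lower in reaction energy by 3.8 kcal/mol. In a conductor-like polarizable continuum model of acetonitrile, -96.5 kcal/mol is computed as the reaction energy of the 2-pyridyl member, -94.1 kcal/mol as that of the 4-fluorophenyl member, so that the 2-pyridyl member lies 2.4 kcal/mol lower. Subtracting the 2-pyridyl member's reaction energy from the 4-fluorophenyl member's gives the energy of a formal exchange: the 4-fluorophenyl member's reaction forwards, the 2-pyridyl member's backwards. The 2-pyridyl member's reaction energy shifts by +1.6 kcal/mol between the gas phase and the conductor-like model of acetonitrile; the 4-fluorophenyl member's shifts by +0.2 kcal/mol; with its sign, the difference is +3.8 kcal/mol before and +2.4 kcal/mol after the change, 1.4 kcal/mol apart. From 187 reactions of this class 175 pairs were formed and counted: the median shift of a reaction energy is 1.0 kcal/mol in size, the median change of a difference 0.3 kcal/mol; eight in ten differences change by 0.6 kcal/mol or less; a lower member can be named in the gas phase in 99 pairs: in the conductor-like model of acetonitrile the same member is lower in 87, the other in none, and the call is too close in 12; this pair was itself counted. Given a further pair from this class, take the difference as it stands in the gas phase and use that value in the conductor-like model of acetonitrile: eight pairs out of ten stay within 0.6 kcal/mol; the ranking is kept in 87 of 99 ranked pairs; single reaction energies are shifted at least twice as much, 1.0 kcal/mol against 0.3 kcal/mol in the median; agreement between the two settings is counted; the accuracy of the continuum model is a separate matter. In this pair the difference changes by 1.4 kcal/mol, outside the rule's 0.6 kcal/mol; and the 2-pyridyl member keeps the lower reaction energy from the gas phase to the conductor-like model of acetonitrile.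

How often such an estimate holds was counted on some computed cases of the class; for further cases it may hold less often.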